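The 4-acetylphenyl member: `CC(=O)c1ccc([C-:2]([CH:7]=[CH2:6])[N+:9]#[C:1]C)cc1>>CC(=O)c1ccc([C:2]2=[CH:7][CH2:6][C:1](C)=[N:9]2)cc1`. The methoxy member: `CO[C-:2]([CH:7]=[CH2:6])[N+:9]#[C:1]C>>CO[C:2]1=[CH:7][CH2:6][C:1](C)=[N:9]1`. The two reactions drawn here belong to one class: read from left to right, each is a 1,5-electrocyclisation of a C-vinyl nitrile ylide.

The single change between the two structures lies in the group on C2: the 4-acetylphenyl member carries there a benzene ring with an acetyl group in the para position, and the methoxy member carries the oxygen of a methoxy group. All else is common to the two reactants. Each is an open chain in which C2 bears the formal negative charge and N9 the formal positive charge. C2 is bonded to N9 and to C7, and C7 is doubly bonded to the terminal methylene carbon C6. N9 is triply bonded to C1, which carries a methyl group. In both reactions the new bond C1-C6 forms and joins the two ends of this chain. No bond breaks. C2-C7 rises to a double bond, C7-C6 drops to a single bond, and C1-N9, drawn triple in the reactant, is drawn double in the product. The varied group stands on neither end of the new bond: its atom C2 is bonded to C7 and to N9, the neighbours of C6 and C1, and C2 is itself an end of C2-C7. Each product is a neutral five-membered ring of four carbons and one nitrogen. In it, C2 bears the varied group, C1 bears the methyl group, and C6 is the methylene carbon between C7 and C1.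

Gaps of 1.0 kcal/mol or less are left uncalled; no structure is optimised anew for the other kind of energy: geometries and harmonic frequencies are those of B3LYP-D3(BJ)/def2-SVP; a barrier means, for both members, the height above the reactant at its lowest located minimum; the barriers are told at B3LYP-D3(BJ)/def2-SVP, in the gas phase, all of them; a zero-point-corrected energy holds the electronic energy and the zero-point energy of the harmonic vibrations. The barriers in electronic energy are 11.7 kcal/mol for the 4-acetylphenyl member and 10.1 kcal/mol for the methoxy member: the methoxy member has the lower one, by 1.6 kcal/mol. In the zero-point-corrected energy, the 4-acetylphenyl member has a barrier of 11.2 kcal/mol and the methoxy member one of 9.8 kcal/mol; between the two lies a gap of 1.4 kcal/mol, the methoxy member being the lower. The change from electronic energy to the zero-point-corrected energy moves the 4-acetylphenyl member's barrier by -0.5 kcal/mol and the methoxy member's by -0.3 kcal/mol; the gap between the two, counted as the methoxy member's barrier less the 4-acetylphenyl member's, changes from -1.6 kcal/mol to -1.4 kcal/mol, by 0.2 kcal/mol. Among 112 counted pairs that 98 reactions of the class form, the same change of the kind of energy moves a barrier by 0.4 kcal/mol in the median and a pair's gap by 0.1 kcal/mol, sizes without sign; eight of ten gaps move by 0.3 kcal/mol or less; where the gap is called in electronic energy, in 57 pairs, the order holds in the zero-point-corrected energy in 54, turns in none and is too close to call in 3; this pair is one of those counted. For a further pair of this class, what the gap is in electronic energy serves as the estimate in the zero-point-corrected energy, and 0.3 kcal/mol is what eight of ten keep within; a single barrier is another matter: its median move, 0.4 kcal/mol, is at least twice the gap's, 0.1 kcal/mol; the 0.3 kcal/mol comes from the spread of the gaps' moves and holds nothing of the error of the harmonic treatment. This pair's own move of the gap, 0.2 kcal/mol, lies within the 0.3 kcal/mol of eight in ten; the order of the two holds, with the methoxy member the lower in electronic energy as in the zero-point-corrected energy.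

How often such an estimate holds was counted on some computed cases of the class; for further cases it may hold less often.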